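Student: When somebody quotes "the barrier" of this cycloaddition, which number do they mean?

Tutor: Let us look at the structures before any number. In the ylide `C/[N+:4]([CH2-:2])=[CH:9]/C#N`, N4 carries a methyl group and sits between C2 and C9. C2 is a bare methylene end with the formal negative charge, and C9 bears a cyano group. In the alkene `COC[CH:1]=[CH2:3]`, C3 is an unsubstituted methylene end and C1 carries a methoxymethyl group. In the step, C9-C1 forms and C2-C3 forms. The product `COC[C@H]1CCN(C)[C@@H]1C#N` holds a five-membered ring.

A forecaster who saw only these structures reasoned as follows. It thought that the cyano group would calm the ylide somewhat, and that C2 would still attack readily. The alkene was thought to bring no strong bias of its own. Joining the two substituted carbons was expected to cost a little. For the reaction energy, the forecaster reasoned that two new sigma bonds in place of two pi bonds should release a great deal of energy, and that quenching the charge separation should add to this. It thought the cyano group's hold on the ylide would take a little of that back.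

Now a convention is needed: energies are given in electronic energy at ωB97M-V/def2-TZVP//B3LYP-D3(BJ)/def2-SVP in the gas phase, unless something else is named, and a barrier is counted from the separated molecules. On that footing the calculation finds a 1.3 kcal/mol barrier in electronic energy above the separated molecules at ωB97M-V/def2-TZVP//B3LYP-D3(BJ)/def2-SVP in the gas phase. As to the height of the climb, the blind forecast of 14.0 kcal/mol for the barrier in electronic energy above the separated molecules at ωB97M-V/def2-TZVP//B3LYP-D3(BJ)/def2-SVP in the gas phase was 12.7 kcal/mol too high. The whole step has a reaction energy in electronic energy between the separate, relaxed molecules of the two sides at ωB97M-V/def2-TZVP//B3LYP-D3(BJ)/def2-SVP in the gas phase that comes to -66.8 kcal/mol. The blind forecast of -48.0 kcal/mol for the reaction energy in electronic energy between the separate, relaxed molecules of the two sides at ωB97M-V/def2-TZVP//B3LYP-D3(BJ)/def2-SVP in the gas phase was 18.8 kcal/mol too high.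

That was one kind of energy, and the same saddle point can be quoted in others. With vibrations in their ground state included we have a 3.4 kcal/mol barrier in electronic energy with zero-point energy above the separated molecules at ωB97M-V/def2-TZVP//B3LYP-D3(BJ)/def2-SVP in the gas phase. The enthalpy of activation is the difference in heat content between the transition state and the starting point, thermal contributions included. Here it appears as a 2.5 kcal/mol barrier in enthalpy above the separated molecules at ωB97M-V/def2-TZVP//B3LYP-D3(BJ)/def2-SVP in the gas phase. The step on to free energy is the one to watch: going from electronic energy to free energy (harmonic, 1 atm) at B3LYP-D3(BJ)/def2-SVP in the gas phase raises the barrier, counted from the separated molecules, by 15.6 kcal/mol. With the low modes treated separately the saddle point stands as a 17.0 kcal/mol barrier in free energy (low modes after Grimme, 1 atm) above the separated molecules at ωB97M-V/def2-TZVP//B3LYP-D3(BJ)/def2-SVP in the gas phase. Changing the standard state leads to a 15.2 kcal/mol barrier in free energy (low modes after Grimme, 1 M) above the separated molecules at ωB97M-V/def2-TZVP//B3LYP-D3(BJ)/def2-SVP in the gas phase.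

The other question is where the count begins. The two partners can form a complex on their way to the saddle point, and from there the calculation shows an 8.3 kcal/mol barrier in electronic energy above the complex of the two partners at ωB97M-V/def2-TZVP//B3LYP-D3(BJ)/def2-SVP in the gas phase. The free energy from that same zero is a 10.4 kcal/mol barrier in free energy (low modes after Grimme, 1 atm) above the complex of the two partners at ωB97M-V/def2-TZVP//B3LYP-D3(BJ)/def2-SVP in the gas phase. The path computed for this step runs through the endo saddle point.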